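What has to be made and what has to be broken in `N1=[C:4]([CH3:7])[CH2:1]1.N#C[CH:9]=[O:6]>>N#C[CH:9]([OH:6])[CH2:1]N=[C:4]=[CH2:7]`? C1-C9 and O6-H7 form; C1-C4 and C7-H7 break. In the same step C7-C4 rises to a double bond and C9-O6 drops to a single bond.

Which atoms carry these changes? The left-hand molecule is a three-membered ring of nitrogen, C1 and C4, with the methyl carbon C7 on C4. The right-hand molecule has C9 as its formyl carbon, with O6 on it and a cyano group beside it. H7 leaves the methyl carbon C7 and ends on O6. C1, the methylene carbon of the ring, ends on C9. C1-C4 breaks, so the ring opens, and nitrogen stays bound to both C1 and C4. The product carries a hydroxyl group on C9 and a chain in which C4 is doubly bonded to both nitrogen and C7.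

What shape does the step take at its saddle point? The reacting atoms form a ring of six atoms there: C1, C9, O6, H7, C7 and C4. That saddle point and the minima on both sides were optimised at B3LYP-D3(BJ)/def2-SVP in the gas phase, and each further level is a single point on those geometries.

How high is the barrier of this step, and how far does its number differ from level to level? Barriers are counted from the separated molecules; unless something else is named they are given in electronic energy, in the gas phase, at B3LYP-D3(BJ)/def2-SVP. For this step the calculation arrives at a 40.5 kcal/mol barrier in electronic energy above the separated molecules at B3LYP-D3(BJ)/def2-SVP in the gas phase.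

What does the dispersion term contribute to that number? With the term removed, on the same geometries, the calculation comes to a 45.8 kcal/mol barrier in electronic energy above the separated molecules at B3LYP/def2-SVP//B3LYP-D3(BJ)/def2-SVP in the gas phase. At B3LYP-D3(BJ)/def2-SVP, in electronic energy, the D3(BJ) dispersion term lowers the barrier, counted from the separated molecules, by 5.3 kcal/mol.

Two further levels remain. What does each give on the same geometries?

On those geometries the first of the two comes to a 43.7 kcal/mol barrier in electronic energy above the separated molecules at M06-2X/def2-TZVP//B3LYP-D3(BJ)/def2-SVP in the gas phase. In electronic energy in the gas phase, the change from B3LYP-D3(BJ)/def2-SVP to M06-2X/def2-TZVP//B3LYP-D3(BJ)/def2-SVP raises the barrier, counted from the separated molecules, by 3.2 kcal/mol. The second comes to a 44.6 kcal/mol barrier in electronic energy above the separated molecules at ωB97M-V/def2-TZVP//B3LYP-D3(BJ)/def2-SVP in the gas phase. In electronic energy in the gas phase, the change from B3LYP-D3(BJ)/def2-SVP to ωB97M-V/def2-TZVP//B3LYP-D3(BJ)/def2-SVP raises the barrier, counted from the separated molecules, by 4.0 kcal/mol.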